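Let us start with what sits where on the board: `CC(=O)[CH:6]=[N+:7]=[N-:4].COC(=O)C[C:1]#[CH:9]>>COC(=O)C[C:1]1=[CH:9][N:4]=[N:7][C@H:6]1C(C)=O`. On the left, C6 carries an acetyl group and one hydrogen, and it is bonded to N7, the central nitrogen, with N4 at the end of the chain. In the other partner, C9 is the terminal alkyne carbon with its hydrogen, and C1 carries a methylene that leads to the methyl ester group. As drawn, from left to right, this step is a 1,3-dipolar cycloaddition of a diazo compound to an alkyne. Two bonds form, C6-C1 and N4-C9, and they close a five-membered ring in the product. C6-N7 drops to a single bond, and C1-C9 drops from a triple to a double bond.

What would we guess from these drawings alone? The forecaster reasoned that the methylene would keep the ester from polarizing the alkyne. The forecaster thought that the acetyl group would make the dipole somewhat less reactive. The forecaster expected a barrier above that of a strongly activated alkyne because neither partner would be well matched electronically. The forecaster reasoned that a high-energy diazo linkage and a triple bond would give way to two new bonds and a conjugated ring. It expected those new bonds to outweigh the dipole's lost stabilization.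

Before any number goes on the board, we fix the convention: unless the sentence names something else, read every energy as electronic energy at ωB97M-V/def2-TZVP on geometries from B3LYP-D3(BJ)/def2-SVP in the gas phase and every barrier as measured from the separated molecules. The calculation arrives at a 15.9 kcal/mol barrier in electronic energy above the separated molecules at ωB97M-V/def2-TZVP//B3LYP-D3(BJ)/def2-SVP in the gas phase. On that height, the blind forecast of 21.0 kcal/mol for the barrier in electronic energy above the separated molecules at ωB97M-V/def2-TZVP//B3LYP-D3(BJ)/def2-SVP in the gas phase turned out 5.1 kcal/mol too high.

Where else can we start the count? The complex of the two partners is the other zero on our board. Counting from it, we get a 24.3 kcal/mol barrier in electronic energy above the complex of the two partners at ωB97M-V/def2-TZVP//B3LYP-D3(BJ)/def2-SVP in the gas phase. Let us now compare the two zeros at the level of the geometries. Counted from the complex of the two partners the barrier in electronic energy at B3LYP-D3(BJ)/def2-SVP in the gas phase is 11.0 kcal/mol higher than counted from the separated molecules. One caution: in a basis of this size each partner borrows the other's basis functions once the two are close, which lowers the complex and the transition state by a few kcal/mol against the separated molecules (basis-set superposition).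

Now we go back to the separated molecules, keep the structures fixed and change only the method: keeping the structures of the saddle point and of the minima on both sides as B3LYP-D3(BJ)/def2-SVP gave them, the barrier in electronic energy above the separated molecules in the gas phase is 10.8 kcal/mol at B3LYP-D3(BJ)/def2-SVP, 17.8 kcal/mol at M06-2X/def2-TZVP, 10.2 kcal/mol at PBE0-D3(BJ)/def2-SVP, 14.4 kcal/mol at ωB97X-D/def2-SVP and 15.9 kcal/mol at ωB97M-V/def2-TZVP. We can take the comparisons one at a time. Set against B3LYP-D3(BJ)/def2-SVP, M06-2X/def2-TZVP//B3LYP-D3(BJ)/def2-SVP raises the barrier, counted from the separated molecules, by 7.0 kcal/mol; both barriers are in electronic energy in the gas phase. Next on the board, set against B3LYP-D3(BJ)/def2-SVP, ωB97X-D/def2-SVP//B3LYP-D3(BJ)/def2-SVP raises the barrier, counted from the separated molecules, by 3.6 kcal/mol; both barriers are in electronic energy in the gas phase. The third comparison is this: set against B3LYP-D3(BJ)/def2-SVP, PBE0-D3(BJ)/def2-SVP//B3LYP-D3(BJ)/def2-SVP moves the barrier, counted from the separated molecules, by 0.6 kcal/mol: the two values count as about the same; both barriers are in electronic energy in the gas phase.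

Where does the step lead? The step ends at a reaction energy of -53.1 kcal/mol in electronic energy between the separate, relaxed molecules of the two sides at ωB97M-V/def2-TZVP//B3LYP-D3(BJ)/def2-SVP in the gas phase. The blind forecast of -46.0 kcal/mol for the reaction energy in electronic energy between the separate, relaxed molecules of the two sides at ωB97M-V/def2-TZVP//B3LYP-D3(BJ)/def2-SVP in the gas phase turned out 7.1 kcal/mol too high. The path closes with a reaction energy of -44.7 kcal/mol in electronic energy between the minima at the two ends of the path at ωB97M-V/def2-TZVP//B3LYP-D3(BJ)/def2-SVP in the gas phase. The same path also carries a reaction energy of -41.0 kcal/mol in electronic energy between the minima at the two ends of the path at B3LYP-D3(BJ)/def2-SVP in the gas phase.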